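Bonds to track in `CC(C)C/[C:9](C)=[S+:7]/[O-:1].FC(F)(F)[C:2]#[CH:8]>>CC(C)C[C@@:9]1(C)[S:7][O:1][CH:8]=[C:2]1C(F)(F)F`: C9-C2 forms, O1-C8 forms, C9-S7 drops to a single bond, and C2-C8 drops to a double bond.

As drawn, from left to right, this step is a 1,3-dipolar cycloaddition of a sulfine (a thiocarbonyl oxide) to an alkyne.

Take the sulfine. Its three reacting atoms run in a chain, C9, S7, O1: C9 is double-bonded to S7, S7 is singly bonded to O1, and the drawing places a formal plus charge on S7 and a formal minus charge on O1. C9 bears two carbon groups and no hydrogen: a methyl group and an isobutyl group. The branch of the isobutyl group stands one methylene away from C9. S7 and O1 bear nothing else.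

The alkyne is a terminal one with two reacting atoms, C2 and C8, joined by the triple bond. C8 is the terminal carbon and bears its hydrogen. C2 bears the trifluoromethyl group.

The two molecules are joined at both ends of each reacting unit. C9 of the sulfine pairs with C2, the carbon bearing the trifluoromethyl group, and O1 pairs with C8, the carbon bearing the hydrogen. S7 takes up no new partner: it stays between C9 and O1. Every bond of the reactants stays in place at some order, and nothing leaves either molecule.

What is new in the product is a five-membered ring of C9, S7, O1, C8 and C2, with the formal charges gone from S7 and O1. C9 is now a stereocentre, bearing the methyl group, the isobutyl group, S7 and C2, and the ring's carbon-carbon double bond joins C2 and C8, with C8 bearing O1 and its hydrogen.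

Counted from the separated molecules; in this class two molecules meet at the saddle point; all at B3LYP-D3(BJ)/def2-SVP in the gas phase, the geometries and harmonic frequencies too. Added here is the change in zero-point energy, the energy that a molecule's vibrations keep even at absolute zero. A correction of +1.2 kcal/mol leads from 8.2 kcal/mol in electronic energy to 9.4 kcal/mol with zero-point energy. 615 reactions of the class are counted: their median correction is +1.0 kcal/mol, and four of five run from +0.7 kcal/mol to +1.3 kcal/mol. Adding 1.0 kcal/mol to the electronic barrier of each of these reactions gave the one with zero-point energy to within 0.3 kcal/mol in at least four cases in five: the margin to keep. 8.2 kcal/mol plus 1.0 kcal/mol makes 9.2 kcal/mol; computed: 9.4 kcal/mol; the gap, 0.2 kcal/mol, lies inside the margin. The def2-SVP basis is too small for the bonds of oxidised sulfur. B3LYP-D3(BJ)/def2-SVP puts this step's electronic barrier too low: on the same geometries ωB97M-V/def2-TZVP gives 19.1 kcal/mol.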